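The bonds to be made in `CC(=O)[CH:9]=[N+:2]=[N-:3].COC[CH:7]=[S:6]>>COC[C@@H:7]1[N:3]=[N:2][C@@H:9](C(C)=O)[S:6]1` are C9-S6 and N3-C7. Nothing is cut outright: C9-N2 drops to a single bond and S6-C7 drops to a single bond, while N2-N3 is drawn double on both sides. As drawn, from left to right, this step is a 1,3-dipolar cycloaddition of a diazo compound to a thiocarbonyl group. Partner A is `CC(=O)[CH:9]=[N+:2]=[N-:3]`, which bears N2, N3 and C9, and partner B is `COC[CH:7]=[S:6]`, which bears S6 and C7.

On partner A, C9 carries a hydrogen and an acetyl group; on partner B, C7 carries a hydrogen and a methoxymethyl group. The atoms C9, N2, N3, C7 and S6 end up in one ring of five atoms. The drawing leaves several points open. Do the two new bonds arise in a single event or one after the other? If in a single event, has either come further at the transition state? Which partner gives electrons to the other, and what does it cost to bend each partner into shape?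

The optimised transition state has a single imaginary frequency of 333i cm-1 and shows lengths of 2.45 Å for C9-S6 and 2.13 Å for N3-C7 at the transition state. In the product the same two bonds stand at a C9-S6 distance of 1.85 Å at the product end of the path and an N3-C7 distance of 1.48 Å. The bond orders are of Wiberg's kind, in the IAO basis and the charges are IAO charges, at B3LYP-D3(BJ)/def2-SVP. In these terms, C9-S6 has made 35% of its change in bond order at the transition state, and N3-C7 has made 37% of its change in bond order. For the remaining ring bonds the structure has C9-N2 with a bond order of 1.30, S6-C7 with a bond order of 1.51 and N2-N3 with a bond order of 2.28. Along the path N3-C7 and C9-S6 change together, and along the path the bonds change in one stage. As for its place on the way from reactants to product, the transition state is early.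

On the flow of electrons, partner A has given up 0.14 e of charge at the transition state, and partner B has taken up 0.14 e of charge at the transition state. The cost of bending comes next. Unless something else is named, an energy here is a free energy (harmonic, 1 atm) at ωB97M-V/def2-TZVP on geometries from B3LYP-D3(BJ)/def2-SVP in the gas phase, and a barrier is counted from the separated molecules. Of the two bending costs, the electronic distortion energy of partner B at B3LYP-D3(BJ)/def2-SVP in the gas phase, 5.6 kcal/mol, is smaller than that of partner A, 17.2 kcal/mol. Once in contact, the partners show an electronic interaction energy of -19.9 kcal/mol between the two distorted partners at the transition state at B3LYP-D3(BJ)/def2-SVP in the gas phase.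

How high is the step? The climb comes out as a barrier of 21.7 kcal/mol in free energy (harmonic, 1 atm) above the separated molecules at ωB97M-V/def2-TZVP//B3LYP-D3(BJ)/def2-SVP in the gas phase. Where does it end? The product lies at a reaction energy of -11.0 kcal/mol in free energy (harmonic, 1 atm) between the separate, relaxed molecules of the two sides at ωB97M-V/def2-TZVP//B3LYP-D3(BJ)/def2-SVP in the gas phase.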